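`CC/[CH:2]=[N+:1](/C)[O-:8].CO[C:9]#[C:4]C>>CC[C@H:2]1[N:1](C)[O:8][C:9](OC)=[C:4]1C`

`CC/[CH:2]=[N+:1](/C)[O-:8].C[C:4]#[C:9]C(F)(F)F>>CC[C@@H:2]1[N:1](C)[O:8][C:9](C(F)(F)F)=[C:4]1C`

Each of the two reactions drawn here, read from left to right, is a 1,3-dipolar cycloaddition of a nitrone to an alkyne.

The single change between the two structures stands on C9 of the alkyne: the methoxy member carries a methoxy group there, attached through its oxygen, and the trifluoromethyl member carries a trifluoromethyl group, attached through its carbon. C9 is an atom that gains a bond in the reaction: the changed group sits directly on it. The other alkyne carbon, C4, bears a methyl group in each member. The nitrone is common to both reactions. Its C2 carries an ethyl group and a hydrogen and is double-bonded to N1; N1 bears a methyl group and a formal positive charge, and O8, attached to N1, bears a formal negative charge. Two bonds form, C2-C4 and O8-C9, and neither reaction severs a connection between atoms. C2-N1 drops to a single bond, and C4-C9 drops from a triple to a double bond. Each product is a neutral five-membered ring running N1, O8, C9, C4, C2 and back to N1, with C4-C9 as the double bond of the ring. In it C2 carries the ethyl group, N1 and C4 each carry a methyl group, and C9 carries the group that names the member.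

No structure is optimised anew for the other kind of energy: geometries and harmonic frequencies are those of B3LYP-D3(BJ)/def2-SVP; either member's barrier starts from the separated molecules; the barriers are given at B3LYP-D3(BJ)/def2-SVP, in the gas phase, all of them; which barrier is the lower is said only for gaps over 1.0 kcal/mol; a free energy here means 298.15 K and an ideal gas at 1 atm for every molecule; the free energy, unlike the electronic energy, counts that two separate molecules give up free motion to reach one saddle point.

The methoxy member's barrier stands at 8.5 kcal/mol and the trifluoromethyl member's at 8.3 kcal/mol in electronic energy; at 0.2 kcal/mol apart the two are too close to call.

In free energy the barrier is 23.0 kcal/mol for the methoxy member and 21.4 kcal/mol for the trifluoromethyl member; the gap is 1.6 kcal/mol, and the lower barrier is the trifluoromethyl member's.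

The methoxy member's barrier moves by +14.5 kcal/mol from electronic energy to free energy, the trifluoromethyl member's by +13.1 kcal/mol: the gap (the trifluoromethyl member's barrier less the methoxy member's) goes from -0.2 kcal/mol to -1.6 kcal/mol and so moves by 1.4 kcal/mol.

With 332 pairs of 337 reactions of this class counted, a gap moves by 0.4 kcal/mol in the median where a barrier moves by 13.5 kcal/mol (sizes alone), and by 0.9 kcal/mol or less in eight pairs of ten; the order that is called in electronic energy, in 222 pairs, stands in free energy in 196, is turned round in none and is too close to call in 26; this pair is among those counted.

If a further pair of this class is in question, the gap in electronic energy carries over to free energy as it is, within 0.9 kcal/mol in eight cases of ten; a barrier by itself moves by 13.5 kcal/mol in the median, at least twice as far as a gap (0.4 kcal/mol); what is counted is what the change of the kind of energy does to a pair's gap, not the error of the harmonic treatment.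

With 1.4 kcal/mol, the move of this pair's gap lies beyond the allowance of 0.9 kcal/mol; the order of the two is too close to call in electronic energy and called in free energy, with the trifluoromethyl member the lower.

How often such an estimate holds was counted on some computed cases of the class; for further cases it may hold less often.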